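`COC(=O)C[C:9]#[N+:2][S-:6].C/[CH:8]=[CH:5]/C=O`

Every partner here is a small alkene with a methyl group on C8 and some other group on C5, and the other reagent is always the same nitrile sulfide, `COC(=O)C[C:9]#[N+:2][S-:6]`. On that reagent the chain runs from the sulfur S6 through N2 to C9, and C9 carries a methylene group with a methyl ester on it. The reacting atoms sit at the ends of that chain, S6 and C9, and on the alkene at C5 and C8.

In all four members the same two bonds form: C9-C8 and S6-C5. C8-C5 drops to a single bond, and C9-N2, drawn as a triple bond in the reagent, is drawn as a double bond in the product. The drawn product, `COC(=O)C[C:9]1=[N:2][S:6][C@@H:5](C=O)[C@@H:8]1C` for the formyl member, is a five-membered ring of three carbons, one nitrogen and one sulfur.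

What changes is the group on C5, which sits directly on a reacting carbon. The formyl member, `C/[CH:8]=[CH:5]/C=O`, has a carbonyl carbon attached to C5. The cyanomethyl member, `C/C=C/CC#N`, also joins through carbon, but that carbon is a methylene and the cyano group sits one atom further out. The methoxy member, `C/C=C/OC`, and the methylthio member, `C/C=C/SC`, join through a heteroatom: oxygen in one, sulfur in the other, each with a methyl group on it. That gives two pairs as drawn, two groups bound through carbon and two bound through a heteroatom.

How do the four rank in barrier height? The forecaster reasoned that this dipole would be helped by any group that lowered the alkene's vacant orbital or raised its occupied one. The forecaster expected that the formyl member would have the lowest barrier, reasoning that the conjugated carbonyl should lower the vacant orbital and, mistakenly, that C5 should be the electrophilic site for sulfur; the electrophilic end of this alkene is in fact the β carbon, C8. The methylthio member should come second, since its soft sulfur lone pair should raise the occupied orbital. The methoxy member was expected to act in the same sense and lie above that, because the oxygen lone pair should be lower in energy and less polarizable. The cyanomethyl member should come last, since a saturated carbon would insulate the cyano group from the double bond and leave an unactivated alkene.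

Now the energy side of it. The level is ωB97M-V/def2-TZVP//B3LYP-D3(BJ)/def2-SVP in the gas phase and the energies are given in electronic energy, unless something else is named; a barrier is counted from the separated molecules. The blind forecast that the barriers would rise in the order the formyl member, the methylthio member, the methoxy member and the cyanomethyl member does not hold: in rising order of the barrier in electronic energy above the separated molecules at ωB97M-V/def2-TZVP//B3LYP-D3(BJ)/def2-SVP in the gas phase: the cyanomethyl member, 6.0 kcal/mol, and the formyl member, 6.0 kcal/mol, and the methylthio member, 6.9 kcal/mol, about the same; the methoxy member, 8.6 kcal/mol. Across the four alkenes the calculation finds a range of 2.6 kcal/mol between the lowest and the highest value of the barrier in electronic energy above the separated molecules at ωB97M-V/def2-TZVP//B3LYP-D3(BJ)/def2-SVP in the gas phase in the series. The energies from the geometry step give a range of 3.6 kcal/mol between the lowest and the highest value of the barrier in electronic energy above the separated molecules at B3LYP-D3(BJ)/def2-SVP in the gas phase in the series.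

Anyone planning a ring closure also asks how much energy comes back once the ring is made. In rising order of the reaction energy in electronic energy between the separate, relaxed molecules of the two sides at ωB97M-V/def2-TZVP//B3LYP-D3(BJ)/def2-SVP in the gas phase: the methylthio member, -55.8 kcal/mol, and the cyanomethyl member, -55.3 kcal/mol, about the same; the methoxy member, -53.2 kcal/mol; the formyl member, -51.4 kcal/mol.

Then the transition states themselves. Bond orders are Wiberg bond orders in the IAO basis, at B3LYP-D3(BJ)/def2-SVP. The transition state is early in all four members.

Start with the distance across S6-C5, the bond that reaches the carbon holding the varied group. In rising order of the length of S6-C5 at the transition state: the cyanomethyl member, 2.77 Å; the formyl member, 2.82 Å; the methylthio member, 3.00 Å; the methoxy member, 3.05 Å. The same bond counted in bond order comes next. In rising order of the share of its change in bond order that S6-C5 has made at the transition state: the methoxy member, 17%, and the methylthio member, 19%, and the formyl member, 20%, about the same; the cyanomethyl member, 26%.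

The other new bond, C9-C8, forms at the methyl-bearing carbon. For the two groups bound through carbon, the optimised structures have C9-C8 measuring 2.18 Å at the transition state of the formyl member and C9-C8 measuring 2.21 Å at the transition state of the cyanomethyl member. For the two bound through a heteroatom, they have C9-C8 measuring 2.21 Å at the transition state of the methoxy member and C9-C8 measuring 2.16 Å at the transition state of the methylthio member. Keeping to bond order, C9-C8 has made 31% of its change in bond order at the transition state of the formyl member, and C9-C8 has made 30% of its change in bond order at the transition state of the cyanomethyl member. C9-C8 has made 29% of its change in bond order at the transition state of the methoxy member, and C9-C8 has made 32% of its change in bond order at the transition state of the methylthio member.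

The remaining question is how evenly the two new bonds change in each member. In rising order of the synchronicity at the transition state: the methoxy member, 0.75, and the methylthio member, 0.75, and the formyl member, 0.78, about the same; the cyanomethyl member, 0.92.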